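Student: What does this aryl radical do with its allyl group, and what does that cost?

Tutor: How long is the one new bond at the saddle point, and how high is the barrier to reach it? Look at the drawing first: `c1(ccc2c(c1)CC[C@@]2(Cc1ccc([c:1]c1C)OC[CH:8]=[CH2:5])C#N)O>>C(c1c([c:1]2[CH2:5][CH:8]COc2cc1)C)[C@@]1(C#N)CCc2cc(ccc12)O`

On the left, C1 is the ring carbon bearing the unpaired electron. One ring neighbour of C1 bears the allyl oxygen, and the other bears the methyl group. The oxygen is bonded to a methylene, then to C8, and C8 is double-bonded to the terminal carbon C5. On the right, C1 is bonded to C5, and the new ring runs through C1, C5, C8, the methylene, the oxygen and the ring carbon bearing that oxygen. C5-C1 forms, and nothing is drawn as breaking. C5-C8 drops to a single bond, and C8 bears the unpaired electron.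

In kind, the step is a six-membered ring closure by an aryl radical onto an allyl group.

So what does the transition state look like? How close are C1 and C5 there, and what has become of the double bond? The computed structure has C5-C1 of length 2.32 Å in the transition structure and C5-C8 at 1.35 Å at the saddle. For comparison, the drawn double bond appears as C5-C8 at 1.32 Å at the start of the path. The two bonds of the new ring appear as C5-C8 at 1.48 Å at the path's product end and C5-C1 at 1.51 Å at the product end of the path.

Now to the energies. A neural network potential named OrbMol v2 provided geometries and energies. For what comes next, numbers mean gas-phase electronic energy, measured from the minimum at the start of the path.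

How high is the climb? The calculation finds a barrier of 6.8 kcal/mol. The path was followed from a single starting conformer.

And where does the step finish? The closure of the ring comes with a -37.8 kcal/mol reaction energy, from start to end of the path. The potential approximates ωB97M-V/def2-TZVPD.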